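`COC(=O)[C@@H]1[C@@H](N(C)C)[C@H:3]2[CH:4]=[CH:8][C@@H:5]1[N:1]=[N:6]2`

Look at the drawing before anything else. The ester group sits on the carbon next to C5, and the dimethylamino group sits on the carbon next to C3. Those two substituted carbons are bonded to each other and make up one bridge between C3 and C5. The same two atoms are also linked through C4 and C8, which share a double bond, and through N6 and N1, which share a double bond too, with N1 on C5 and N6 on C3. The step to work through is `COC(=O)[C@@H]1[C@@H](N(C)C)[C@H:3]2[CH:4]=[CH:8][C@@H:5]1[N:1]=[N:6]2>>COC(=O)[C@@H]1[C@@H](N(C)C)[CH:3]=[CH:4][CH:8]=[CH:5]1.[N:1]#[N:6]`.

The step drawn here, read from left to right, is a retro-Diels-Alder loss of dinitrogen from the bicyclic adduct of an azine and an alkene.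

C5-N1 and N6-C3 break, and the nitrogen pair leaves as dinitrogen. C3-C4 rises to a double bond, as does C5-C8, and C4-C8 drops to a single bond. The forecaster reasoned that the exceptional strength of the triple bond in dinitrogen should make the step strongly favourable. The forecaster expected the new carbon-carbon pi bond and the conjugated diene to add to that gain. The forecaster assumed that the ester and dimethylamino groups would have only a small effect on the barrier. The forecaster concluded that so favourable a step should also have a fairly low barrier.

What follows is electronic energy at ωB97M-V/def2-TZVP on geometries from B3LYP-D3(BJ)/def2-SVP in the gas phase wherever nothing else is named, with each barrier counted from the reactant at its lowest located minimum. For the loss of dinitrogen from this adduct, the calculation gives a barrier in electronic energy above the reactant at its lowest located minimum at ωB97M-V/def2-TZVP//B3LYP-D3(BJ)/def2-SVP in the gas phase that comes to 9.3 kcal/mol. On the height of that climb, the blind forecast of 23.0 kcal/mol for the barrier in electronic energy above the reactant at its lowest located minimum at ωB97M-V/def2-TZVP//B3LYP-D3(BJ)/def2-SVP in the gas phase came out 13.7 kcal/mol too high.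

Now ask what kind of energy that number is. With zero-point energy counted, the step shows a barrier in electronic energy with zero-point energy above the reactant at its lowest located minimum at ωB97M-V/def2-TZVP//B3LYP-D3(BJ)/def2-SVP in the gas phase that comes to 7.4 kcal/mol. Enthalpy comes next, and here the step has a barrier in enthalpy above the reactant at its lowest located minimum at ωB97M-V/def2-TZVP//B3LYP-D3(BJ)/def2-SVP in the gas phase that comes to 7.7 kcal/mol. The free energy of activation is the difference in free energy between the starting minimum and the saddle point, the quantity that governs the rate of a step. In free energy, the calculation finds a barrier in free energy (harmonic, 1 M) above the reactant at its lowest located minimum at ωB97M-V/def2-TZVP//B3LYP-D3(BJ)/def2-SVP in the gas phase that comes to 7.0 kcal/mol.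

The geometries can stay fixed while the method changes. Side by side, the barrier in electronic energy above the reactant at its lowest located minimum in the gas phase, always with the saddle point and the minima on both sides as optimised at B3LYP-D3(BJ)/def2-SVP, comes to 6.4 kcal/mol at B3LYP-D3(BJ)/def2-SVP, 5.7 kcal/mol at B3LYP-D3(BJ)/6-31G(d), 9.1 kcal/mol at PBE0-D3(BJ)/def2-TZVP, 9.9 kcal/mol at ωB97X-D/6-311+G(d,p) and 9.3 kcal/mol at ωB97M-V/def2-TZVP.

Solvent comes in last. Going from the gas phase to the SMD (solvation model based on density) continuum model of acetonitrile at B3LYP-D3(BJ)/def2-SVP, in electronic energy, raises the barrier, counted from the reactant at its lowest located minimum, by 2.6 kcal/mol.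

That leaves where the step ends up. The path closes with a -41.4 kcal/mol reaction energy in electronic energy between the minima at the two ends of the path at ωB97M-V/def2-TZVP//B3LYP-D3(BJ)/def2-SVP in the gas phase. The separated molecules show a -38.5 kcal/mol reaction energy in electronic energy between the separate, relaxed molecules of the two sides at ωB97M-V/def2-TZVP//B3LYP-D3(BJ)/def2-SVP in the gas phase. The blind forecast of -55.0 kcal/mol for the reaction energy in electronic energy between the separate, relaxed molecules of the two sides at ωB97M-V/def2-TZVP//B3LYP-D3(BJ)/def2-SVP in the gas phase came out 16.5 kcal/mol too low.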